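`C[C:9](=[O:4])[SiH2:8]c1ccc(Cl)cc1`

The question is which bonds change in the step below, what stands at its reacting atoms, and where the step lies within its class. On the left, C9 bears a methyl group and is double-bonded to O4, and its third partner is Si8, which in turn bears two hydrogens and a phenyl ring with a chlorine para to silicon: `C[C:9](=[O:4])[SiH2:8]c1ccc(Cl)cc1>>C[C:9][O:4][SiH2:8]c1ccc(Cl)cc1`. The step drawn here, read from left to right, is a 1,2-shift of silicon from carbon to oxygen in an acylsilane. In this acylsilane, `C[C:9](=[O:4])[SiH2:8]c1ccc(Cl)cc1`, the carbonyl group is C9 and O4, and C9 is the only partner of O4. The right-hand molecule, `C[C:9][O:4][SiH2:8]c1ccc(Cl)cc1`, is a carbene: C9 is drawn with two bonds and no hydrogen, one bond to the methyl carbon and one to O4, and no atom carries a formal charge. O4 now stands between C9 and Si8 as a bridging oxygen. Si8-O4 is the new bond on the product side. Si8-C9 breaks, and Si8 passes from C9 to O4. C9-O4 drops to a single bond. C9 has three partners on the left and two on the right, and O4 has one on the left and two on the right. The two molecules are isomers.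

A reaction energy is the difference between the reactant and the product, each at its lowest located minimum; only the level of the energy changes: the geometries are those of B3LYP-D3(BJ)/def2-SVP; the comparison is of electronic energies in the gas phase. For this step the calculation gives a reaction energy of 32.7 kcal/mol at B3LYP-D3(BJ)/def2-SVP and of 25.9 kcal/mol at ωB97M-V/def2-TZVP: the reaction energy shifts by -6.8 kcal/mol. In this class, with 105 steps counted, the median shift is -6.6 kcal/mol, with eight of ten between -6.9 kcal/mol and -6.3 kcal/mol; this step, one of those counted, lies inside that span. For a further step of this class, take 6.6 kcal/mol off its reaction energy at B3LYP-D3(BJ)/def2-SVP to estimate the one at ωB97M-V/def2-TZVP; the margin is 0.3 kcal/mol (how far the span above reaches from its median); the margin tells how well the one level can stand in for the other in this class, not how accurate either is. This step by the rule: 32.7 kcal/mol less 6.6 kcal/mol comes to 26.1 kcal/mol, against 25.9 kcal/mol at ωB97M-V/def2-TZVP; 0.2 kcal/mol apart, inside the margin.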